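Look at what hangs on the reacting atoms in `CC(=O)O[CH:4]=[CH2:9].Fc1cc(F)cc([C:2](=[O:6])[O:8][OH:10])c1>>CC(=O)O[C@H:4]1[CH2:9][O:10]1.Fc1cc(F)cc([C:2]([OH:6])=[O:8])c1`. C4 carries an acetate oxygen and is double-bonded to C9, a bare methylene end. The peroxy chain of the other partner leaves the carbonyl carbon C2, runs through O8 to O10, and ends in H10. O6 is the carbonyl oxygen on C2, and C2 also sits on a benzene ring with two fluorines.

As drawn, from left to right, this step is an epoxidation of an alkene by a peracid (the Prilezhaev reaction).

As drawn, C9-O10 and C4-O10 form, O10-O8 and O10-H10 break, and H10-O6 forms, so O10 ends up bridging C4 and C9 while H10 moves over to O6.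

The forecaster reasoned that the two fluorines would pull electron density from the carbonyl and make O10 more electrophilic. That pull should ease the barrier somewhat. The forecaster argued that the acetyl group would take back much of the donation from the oxygen on C4. An alkene with no alkyl groups should react slower than an alkyl-substituted one. With no solvent around the transition state, the barrier should get no help. The forecaster reasoned that a weak oxygen-oxygen bond and a carbon-carbon pi bond would give way to two strong carbon-oxygen bonds and a carbonyl in the acid. It thought the new small ring would give part of that gain back. The forecaster judged that the acid would be a good leaving fragment.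

Now the height of the barrier. What follows is electronic energy at ωB97M-V/def2-TZVP on geometries from B3LYP-D3(BJ)/def2-SVP in the gas phase, with each barrier counted from the separated molecules, wherever nothing else is named. The step has a 21.6 kcal/mol barrier at ωB97M-V/def2-TZVP//B3LYP-D3(BJ)/def2-SVP in the gas phase, in electronic energy, above the separated molecules. The blind forecast of 16.0 kcal/mol for the barrier in electronic energy above the separated molecules at ωB97M-V/def2-TZVP//B3LYP-D3(BJ)/def2-SVP in the gas phase was 5.6 kcal/mol too low.

The same saddle point can be quoted in other kinds of energy. Zero-point energy is the next kind, and with it the step shows a 21.7 kcal/mol barrier at ωB97M-V/def2-TZVP//B3LYP-D3(BJ)/def2-SVP in the gas phase, in electronic energy with zero-point energy, above the separated molecules. The enthalpy of activation is the heat that must go in to bring the starting molecules to the saddle point at constant pressure. Counted that way, the step has a 21.5 kcal/mol barrier at ωB97M-V/def2-TZVP//B3LYP-D3(BJ)/def2-SVP in the gas phase, in enthalpy, above the separated molecules. Free energy comes next, and the calculation reports a 33.9 kcal/mol barrier at ωB97M-V/def2-TZVP//B3LYP-D3(BJ)/def2-SVP in the gas phase, in free energy (harmonic, 1 atm), above the separated molecules. Handling the low modes after Grimme brings a 35.4 kcal/mol barrier at ωB97M-V/def2-TZVP//B3LYP-D3(BJ)/def2-SVP in the gas phase, in free energy (low modes after Grimme, 1 atm), above the separated molecules. The last choice is the standard state. With harmonic modes the step has a 32.0 kcal/mol barrier at ωB97M-V/def2-TZVP//B3LYP-D3(BJ)/def2-SVP in the gas phase, in free energy (harmonic, 1 M), above the separated molecules. With the low modes after Grimme it has a 33.5 kcal/mol barrier at ωB97M-V/def2-TZVP//B3LYP-D3(BJ)/def2-SVP in the gas phase, in free energy (low modes after Grimme, 1 M), above the separated molecules.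

Where does the step lead? The step shows a reaction energy of -53.5 kcal/mol at ωB97M-V/def2-TZVP//B3LYP-D3(BJ)/def2-SVP in the gas phase, in electronic energy, between the minima at the two ends of the path. The geometry method has a reaction energy of -52.5 kcal/mol at B3LYP-D3(BJ)/def2-SVP in the gas phase, in electronic energy, between the minima at the two ends of the path. The step has a reaction energy of -51.6 kcal/mol at ωB97M-V/def2-TZVP//B3LYP-D3(BJ)/def2-SVP in the gas phase, in electronic energy, between the separate, relaxed molecules of the two sides. The blind forecast of -48.0 kcal/mol for the reaction energy in electronic energy between the separate, relaxed molecules of the two sides at ωB97M-V/def2-TZVP//B3LYP-D3(BJ)/def2-SVP in the gas phase was 3.6 kcal/mol too high.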